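How high is the barrier of this step? We put the drawing on the board and read it before we write down any energy.

`CN1CCN(S(=O)(=O)Cc2noc3cc[c:1]([Br:2])cc23)CC1.[Cu:3]<-1(<-[n]2c(-c3cccc[n]13)cccc2)[N:4]1C(=O)CCC1>>[Cu:3]<-1([c:1]2cc3c(onc3CS(N3CCN(CC3)C)(=O)=O)cc2)(<-[n]2ccccc2-c2[n]1cccc2)([N:4]1CCCC1=O)[Br:2]`

The source of both geometries and energies is OrbMol v2, which is a neural network potential. The two molecules form one complex at the start. At the start Cu3 carries bipyridine and a deprotonated pyrrolidinone. Each pyridine nitrogen of the first ligand sits on Cu3, and N4 is the ring nitrogen of the second, bonded to a carbonyl carbon. In the partner, a benzene ring is fused to an isoxazole ring. C1 belongs to the benzene ring and carries Br2. The isoxazole carbon next to the ring nitrogen carries a methylene group, that methylene carries a sulfonyl group, and the sulfonyl sulfur sits on a nitrogen of a piperazine ring whose other nitrogen bears a methyl group. At the start the aryl halide lies beside the complex and is not bound to Cu3, so the barrier holds its whole approach. By the drawing, Cu3-C1 and Cu3-Br2 form while C1-Br2 breaks. The drawing shows an oxidative addition of an aryl halide to a neutral copper complex. In the end structure, Cu3 carries C1, Br2, N4 and both pyridine nitrogens.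

What does the drawing leave open? How far apart are C1 and Br2 at the saddle? Does Cu3 already have its full hold on Br2 there? How wide is the angle at Cu3 between C1 and Br2? And which spin state do we carry along the path? We answer the last one first: all three points were computed with paired spins, as a singlet. Only this step of the cycle was computed. Now we take the three points in turn.

In the first minimum C1-Br2 is 1.90 Å, at the saddle point 2.21 Å, in the second minimum 3.20 Å. Next we look at the metal. Cu3-C1 passes from 2.07 Å at the saddle point to 1.90 Å in the second minimum. At the transition state Cu3-Br2 is 2.39 Å, in the second minimum 2.38 Å. Then we read the shape around Cu3. The angle C1-Cu3-Br2 is 59° at the saddle point and 96° in the second minimum. The angle N4-Cu3-C1 is 98° at the transition state and 79° in the second minimum. Cu3-N4 moves from 1.96 Å at the saddle to 1.88 Å in the second minimum.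

We turn to the energies. OrbMol v2 imitates ωB97M-V/def2-TZVPD, and a small network taught at this level on similar steps corrected the electronic energies. Zero-point energy is left out of the electronic energies. Counting starts at the first minimum, in gas-phase electronic energy, unless noted. On the board we write a saddle point 31.9 kcal/mol above the start in electronic energy, and beside it a free energy barrier of 31.1 kcal/mol at 298 K and one atmosphere (low modes treated after Grimme). Only one starting conformer and arrangement of the partners was followed. The end lies 20.2 kcal/mol above the start in electronic energy. The correction enters the electronic energy only, and the thermal terms are the potential's own. The free energy of the step at 298 K comes to 19.0 kcal/mol.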